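`[CH2:6]=[CH2:4].C[CH2:5][O:3][CH:2]=O`

Question: for the transfer of H5 from an ethyl ester to ethylene, how high is the barrier, how long are the two bonds to H5 at the saddle point, and where on the path does that saddle point lie?

The forecaster could see the drawn structures, the list of bonds that change, and the method and medium to be used; it could see no energy, no length and no bond order. The reaction as drawn is `[CH2:6]=[CH2:4].C[CH2:5][O:3][CH:2]=O>>C[CH:5]=[O:3].O=[CH:2][CH2:4][CH3:6]`. To fix the names, partner A is `C[CH2:5][O:3][CH:2]=O`, which bears C2, O3, C5 and H5, and partner B is `[CH2:6]=[CH2:4]`, which bears C4 and C6. Reading the drawing, C6-H5 forms and C4-C2 forms, while H5-C5 breaks and C2-O3 breaks. C5-O3 rises to a double bond and C4-C6 drops to a single bond. The products are `C[CH:5]=[O:3]` and `[CH3:6][CH2:4][CH:2]=O`. The reacting atoms C2, O3, C5, H5, C6 and C4 close a ring of six atoms at the transition state.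

From these structures the forecaster reasoned that nothing in either molecule helps the transfer along. It thought that the alkene has no group to push or pull electrons, and that the ester carbon should be a poor target for attack. The forecaster argued that a strong carbon-oxygen single bond and an ordinary alkyl bond to hydrogen would both have to be paid for. It reasoned that the reward of a new carbonyl group and a new carbon-carbon bond would come only near the end, so the barrier should be that of an unassisted thermal group transfer. For the geometry, the forecaster pictured H5 shared between C5 and C6. It expected the breaking bond to be stretched moderately and the forming bond to be still long. The forecaster assumed that the changes among the heavy atoms would trail the motion of the hydrogen, so that the saddle point should be central.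

Now the calculation, beginning with the geometry. The optimised saddle point has a single imaginary frequency of 1053i cm-1. On the forming side of the hydrogen it shows a C6-H5 distance of 1.30 Å at the transition state, set against a C6-H5 distance of 1.10 Å at the product end of the path. The blind forecast of 1.45 Å for C6-H5 at the transition state was 0.15 Å too long, which counts as a hit. On the breaking side, the structure starts with an H5-C5 distance of 1.10 Å at the reactant end of the path and reaches an H5-C5 distance of 1.41 Å at the transition state. For this second length, the forecast of 1.32 Å for H5-C5 was 0.09 Å too short, which counts as a hit. The heavy atoms of the ring show a C4-C2 distance of 1.92 Å and a C2-O3 distance of 1.50 Å.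

The motion across the saddle point is the next thing to ask about. In the calculation, of the stretching of the four forming and breaking bonds in the imaginary mode, H5-C5 makes up 53%, and of the stretching of the four forming and breaking bonds in the imaginary mode, C6-H5 makes up 41%.

How far have the bonds come? A convention is needed here: bond orders are Wiberg bond orders in the IAO basis and charges are IAO charges, at B3LYP-D3(BJ)/def2-SVP. By that count, C6-H5 has made 56% of its change in bond order at the transition state and H5-C5 has made 57% of its change in bond order. For the carbon-carbon bond, C4-C2 has made 51% of its change in bond order, and for the ester bond, C2-O3 has made 33% of its change in bond order. Over the set, the four forming and breaking bonds have made 49% of their change in bond order on average. As to the place of the saddle point on the path, the blind forecast that the transition state would be central holds: this is a central transition state.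

There remains the height. The convention for the energies is this: what follows is electronic energy at M06-2X/def2-TZVP on geometries from B3LYP-D3(BJ)/def2-SVP in the gas phase wherever nothing else is named, with each barrier counted from the separated molecules. The two sides of the equation are separated by a -1.1 kcal/mol reaction energy in electronic energy between the separate, relaxed molecules of the two sides at M06-2X/def2-TZVP//B3LYP-D3(BJ)/def2-SVP in the gas phase. At the method of the geometry, the climb is a barrier in electronic energy above the separated molecules at B3LYP-D3(BJ)/def2-SVP in the gas phase that comes to 50.5 kcal/mol. A second functional yields a barrier in electronic energy above the separated molecules at ωB97M-V/def2-TZVP//B3LYP-D3(BJ)/def2-SVP in the gas phase that comes to 59.0 kcal/mol. The value to be judged is a barrier in electronic energy above the separated molecules at M06-2X/def2-TZVP//B3LYP-D3(BJ)/def2-SVP in the gas phase that comes to 58.1 kcal/mol. Against that height, the blind forecast of 48.0 kcal/mol for the barrier in electronic energy above the separated molecules at M06-2X/def2-TZVP//B3LYP-D3(BJ)/def2-SVP in the gas phase was 10.1 kcal/mol too low.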